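Which number do I quote as the barrier of this step, when one saddle point seems to carry several?

Start with what is drawn: `O=C1CC[N+:1](=[CH2:2])[N-:3]1.CN(C)C(=O)[CH:4]=[CH2:6]>>CN(C)C(=O)[C@@H:4]1[CH2:2][N:1]2CCC(=O)[N:3]2[CH2:6]1`. The first molecule holds a five-membered ring with a carbonyl group in it. In that ring N1 carries the methylene end C2, and N3 stands next to the ring carbonyl. N1 bears the formal positive charge and N3 the formal negative one. In the second molecule C4 carries the dimethylamide group, and C6 is the bare methylene end of the double bond. Two bonds form, C2-C4 and N3-C6, while C2-N1 and C4-C6 each drop to a single bond. The transition state is endo, with the carbonyl of the dimethylamide group s-cis to the C4-C6 double bond.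

The step drawn here, read from left to right, is a 1,3-dipolar cycloaddition of an azomethine imine to an alkene.

A forecaster looking only at these structures would start from the dipole. The forecaster reasoned that a cyclic, locked dipole would pay little to reorganise. It thought that sharing its charge with the ring carbonyl would leave the dipole only modestly nucleophilic. It reasoned that two new sigma bonds in place of two pi bonds should repay the lost stabilization of the dipole. It expected the amide to lose its conjugation with the alkene. It expected a strongly exothermic step all the same.

Now to the calculation, and first to the convention behind its energies. The setting, unless another is named: electronic energy, ωB97M-V/def2-TZVP//B3LYP-D3(BJ)/def2-SVP, the gas phase, with a barrier measured from the separated molecules.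

For the climb to the saddle point, the calculation gives a 2.8 kcal/mol barrier in electronic energy above the separated molecules at ωB97M-V/def2-TZVP//B3LYP-D3(BJ)/def2-SVP in the gas phase. The blind forecast of 14.0 kcal/mol for the barrier in electronic energy above the separated molecules at ωB97M-V/def2-TZVP//B3LYP-D3(BJ)/def2-SVP in the gas phase proved 11.2 kcal/mol too high.

That bare electronic value is only the first way of quoting this saddle point, so let us go through the others in turn. Zero-point energy is the vibrational energy that a molecule keeps even at absolute zero. With that term the step shows a 4.7 kcal/mol barrier in electronic energy with zero-point energy above the separated molecules at ωB97M-V/def2-TZVP//B3LYP-D3(BJ)/def2-SVP in the gas phase. Enthalpy comes out as a 4.0 kcal/mol barrier in enthalpy above the separated molecules at ωB97M-V/def2-TZVP//B3LYP-D3(BJ)/def2-SVP in the gas phase. Free energy then brings an 18.3 kcal/mol barrier in free energy (harmonic, 1 atm) above the separated molecules at ωB97M-V/def2-TZVP//B3LYP-D3(BJ)/def2-SVP in the gas phase. With the low modes treated the other way, the step has an 18.8 kcal/mol barrier in free energy (low modes after Grimme, 1 atm) above the separated molecules at ωB97M-V/def2-TZVP//B3LYP-D3(BJ)/def2-SVP in the gas phase. The standard state comes next, and the harmonic treatment gives a 16.4 kcal/mol barrier in free energy (harmonic, 1 M) above the separated molecules at ωB97M-V/def2-TZVP//B3LYP-D3(BJ)/def2-SVP in the gas phase. The treatment of the low modes gives a 16.9 kcal/mol barrier in free energy (low modes after Grimme, 1 M) above the separated molecules at ωB97M-V/def2-TZVP//B3LYP-D3(BJ)/def2-SVP in the gas phase.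

Now the whole step. The path has a reaction energy of -34.6 kcal/mol in electronic energy between the minima at the two ends of the path at ωB97M-V/def2-TZVP//B3LYP-D3(BJ)/def2-SVP in the gas phase. The same path also shows a reaction energy of -29.8 kcal/mol in electronic energy between the minima at the two ends of the path at B3LYP-D3(BJ)/def2-SVP in the gas phase. The separated molecules give a reaction energy of -45.1 kcal/mol in electronic energy between the separate, relaxed molecules of the two sides at ωB97M-V/def2-TZVP//B3LYP-D3(BJ)/def2-SVP in the gas phase. The blind forecast of -38.0 kcal/mol for the reaction energy in electronic energy between the separate, relaxed molecules of the two sides at ωB97M-V/def2-TZVP//B3LYP-D3(BJ)/def2-SVP in the gas phase proved 7.1 kcal/mol too high.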